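`COC(=O)[C:9]1([C:8](=O)[N:5]=[N+:1]=[N-:6])CC1`

One bond has to be made, C9-N5, and two have to be broken, C9-C8 and N5-N1, in `COC(=O)[C:9]1([C:8](=O)[N:5]=[N+:1]=[N-:6])CC1>>COC(=O)[C:9]1([N:5]=[C:8]=O)CC1.[N:1]#[N:6]`. As drawn, from left to right, this step is a Curtius rearrangement. The left side is one molecule, a cyclopropane with three ring carbons. One of those carbons, C9, carries a methyl ester group and C8, and its two ring neighbours are methylene carbons. C8 is an acyl azide carbon, with a double bond to its oxygen and a single bond to N5. The azide chain runs from N5 through N1 to N6, drawn with two double bonds, a formal plus charge on N1 and a formal minus charge on N6. The right side is two molecules. One is an isocyanate, where C9 now carries N5 in the place that C8 held. C8-N5 rises to a double bond, and C8 stands between N5 and its oxygen with a double bond to each. The other is a molecule of nitrogen, N1 and N6 joined by a triple bond, and neither atom has a formal charge on this side. One set of geometries, optimised at B3LYP-D3(BJ)/def2-SVP, serves both levels; a reaction energy is the difference between the separate, relaxed molecules of the two sides; electronic energies in the gas phase are used throughout. This step's reaction energy reads -45.2 kcal/mol at B3LYP-D3(BJ)/def2-SVP and -49.3 kcal/mol at B3LYP-D3(BJ)/def2-TZVP; that is a shift of -4.1 kcal/mol. Within the class, over 224 counted steps, the median shift is -4.8 kcal/mol, with eight of ten between -5.4 kcal/mol and -4.5 kcal/mol; this step, one of those counted, lies over that span. As to a further step of the class, its reaction energy at B3LYP-D3(BJ)/def2-SVP less 4.8 kcal/mol stands for the one at B3LYP-D3(BJ)/def2-TZVP, give or take 0.6 kcal/mol, as far as that span reaches from the median; what the margin covers is the shift's spread among the counted steps, not the error of either level. Applied to this step, the rule turns -45.2 kcal/mol into -50.0 kcal/mol (less 4.8 kcal/mol); the calculation at B3LYP-D3(BJ)/def2-TZVP has -49.3 kcal/mol; 0.7 kcal/mol apart, outside the margin.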